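Which groups sit on the atoms that react? In the ring alkene `CCO[C:3]1=[CH:8]CCCC1` the double bond joins C3 and C8. C3 carries the ethoxy group through its oxygen, along with a ring methylene. C8 carries one hydrogen and a ring methylene. Both carbons belong to a six-membered ring. The partner is diazomethane, `[CH2:2]=[N+:5]=[N-:6]`, a chain of three heavy atoms: the methylene carbon C2 with its two hydrogens, the central nitrogen N5 and the terminal nitrogen N6.

Which bonds can form? The two ends of the chain, C2 and N6, can meet the two alkene carbons in two ways. On the ethoxy-bearing carbon at nitrogen path, `[CH2:2]=[N+:5]=[N-:6].CCO[C:3]1=[CH:8]CCCC1>>CCO[C@:3]12CCCC[C@H:8]1[CH2:2][N:5]=[N:6]2`, C2-C8 and N6-C3 form. On the ethoxy-bearing carbon at carbon path, `[CH2:2]=[N+:5]=[N-:6].CCO[C:3]1=[CH:8]CCCC1>>CCO[C@:3]12CCCC[C@H:8]1[N:6]=[N:5][CH2:2]2`, C2-C3 and N6-C8 form. Each product holds a new ring of five atoms: C2, N5, N6, C3 and C8. In both products C2-N5 drops to a single bond, and the alkene bond between C3 and C8 drops to a single bond as well. In the one product C3 is bonded to N6, in the other to C2.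

Which pairing should do better, judging from the structures alone? The forecaster reasoned that the ethoxy oxygen would push electron density onto C8 and would leave C3 as the carbon best able to bear positive charge. It reasoned that C2 would be the nucleophilic end of diazomethane and that N6 would be the electrophilic end. The forecaster argued that C2 attacking C8 would let the charge building on C3 spread onto the oxygen (a mistake, since a nucleophile attacking C8 would build negative charge on C3, and the oxygen's lone pair can spread only positive charge), and that N6 would then close onto C3. The opposite pairing was wrongly thought to be mismatched with the polarization of the double bond; by the polarities just given, it is the matched one. The forecaster thought that slender N6 should also suit the hydrogen-free C3 and that C2 should suit C8. The forecaster expected that the ethoxy-bearing carbon at nitrogen path would have the lower barrier, and it guessed a size for the gap.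

What follows is electronic energy at ωB97M-V/def2-TZVP on geometries from B3LYP-D3(BJ)/def2-SVP in the gas phase, with each barrier counted from the separated molecules, wherever nothing else is named. As to the order of the two barriers, the blind forecast that the ethoxy-bearing carbon at nitrogen path would have the lower barrier holds: the barrier in electronic energy above the separated molecules at ωB97M-V/def2-TZVP//B3LYP-D3(BJ)/def2-SVP in the gas phase on the ethoxy-bearing carbon at nitrogen path, 24.2 kcal/mol, is lower than that on the ethoxy-bearing carbon at carbon path, 25.8 kcal/mol. The blind forecast of 3.0 kcal/mol for the gap by which the ethoxy-bearing carbon at nitrogen path would lie below the other, both barriers taken in electronic energy above the separated molecules at ωB97M-V/def2-TZVP//B3LYP-D3(BJ)/def2-SVP in the gas phase, came out 1.4 kcal/mol too large, which counts as a hit.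

How wide is the gap between the two paths? The ethoxy-bearing carbon at nitrogen path is favoured over the ethoxy-bearing carbon at carbon path, of the paths computed. Side by side, the barrier in electronic energy above the separated molecules at ωB97M-V/def2-TZVP//B3LYP-D3(BJ)/def2-SVP in the gas phase of the ethoxy-bearing carbon at nitrogen path lies 1.6 kcal/mol below that of the ethoxy-bearing carbon at carbon path.

How far apart are the reacting atoms at each saddle point? At each transition state C2 is partnered with one alkene carbon and N6 with the other, and the reacting atoms form a ring of five atoms. The optimised structures show lengths of 2.21 Å for C2-C8 and 2.37 Å for N6-C3 at the transition state of the ethoxy-bearing carbon at nitrogen path and lengths of 2.17 Å for C2-C3 and 2.29 Å for N6-C8 at the transition state of the ethoxy-bearing carbon at carbon path.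

By bond order is meant the Wiberg bond order in the IAO basis, at B3LYP-D3(BJ)/def2-SVP. With that measure in hand, how far have the two new bonds come at these points? The mean share of their change in bond order that the two forming bonds have made at the transition state of the ethoxy-bearing carbon at carbon path, 36%, and that at the transition state of the ethoxy-bearing carbon at nitrogen path, 32%, are about the same, and the transition state is early in both paths.

How evenly do the two forming bonds share the change? The synchronicity at the transition state of the ethoxy-bearing carbon at nitrogen path, 0.86, is smaller than that at the transition state of the ethoxy-bearing carbon at carbon path, 0.92.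

The two products come next. The reaction energy in electronic energy between the separate, relaxed molecules of the two sides at ωB97M-V/def2-TZVP//B3LYP-D3(BJ)/def2-SVP in the gas phase on the ethoxy-bearing carbon at carbon path, -33.6 kcal/mol, is higher than that on the ethoxy-bearing carbon at nitrogen path, -36.2 kcal/mol.

What of the two barriers at the second level named above? The barrier in electronic energy above the separated molecules at B3LYP-D3(BJ)/def2-SVP in the gas phase on the ethoxy-bearing carbon at nitrogen path, 19.9 kcal/mol, is lower than that on the ethoxy-bearing carbon at carbon path, 21.6 kcal/mol.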